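`[Ni:6]([Br:5])([CH2:2][CH2:3]c1sc(c(c1)S(=O)(Nc1ccc(C(F)(F)F)cc1)=O)Cl)<-[P:1](C)(c1ccccc1)C`

Begin with what stays the same on both sides of the step. The thiophene ring stays bonded to C3 through a carbon beside the ring sulfur. The other carbon beside that sulfur keeps its chlorine, and the sulfonyl group sits on the carbon next to the chlorine. The sulfonamide nitrogen keeps its hydrogen and a benzene ring bearing a trifluoromethyl group. P1 keeps its methyl groups and its phenyl ring, and both P1 and Br5 stay on Ni6 from beginning to end. Now put the step in front of you.

`[Ni:6]([Br:5])([CH2:2][CH2:3]c1sc(c(c1)S(=O)(Nc1ccc(C(F)(F)F)cc1)=O)Cl)<-[P:1](C)(c1ccccc1)C>>[NiH:6]<-1(<-[P:1](C)(C)c2ccccc2)(<-[CH2:2]=[CH:3]1c1sc(Cl)c(S(=O)(Nc2ccc(cc2)C(F)(F)F)=O)c1)[Br:5]`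

Arrows in the drawing mark atoms through which ligands lend electrons to the metal, and neighbouring carbons with arrows are held side-on as one unit. What happens here is the loss of a beta hydrogen from a nickel alkyl to the metal. In the drawing Ni6-H3 forms while C3-H3 breaks; C3 joins Ni6 as part of the bound alkene. A neural network potential named OrbMol v2 gave both geometries and energies. What sits on the metal? In the starting complex Ni6 holds dimethylphenylphosphine and bromide. At the start H3 and C3 are held by Ni6 in an agostic contact, which the drawing leaves out. On Ni6, C2 lies opposite P1 at the start and the former H3 opposite Br5 at the end; forms with the ligands rearranged were left out.

The forecaster was given the structures, the type of step, the method and a remark on the start, and no number. The forecaster read the start as a complex already held together, with the C3-H3 bond partly donating into the empty site of a neutral nickel centre, and concluded that a short transfer of H3 across a compact ring was all that remained. It judged that the phosphine weakened the nickel-alkyl bond and helped C2 slide toward a side-on hold, while the weak-field bromide left a comfortable seat for a hydride. The phosphine, it noted, was a good donor of little bulk and gave small push either way. At C3 the thiophene ring was thought to conjugate with the forming double bond, cheapening the break of C3-H3, and its electron-poor character favoured back-donation from nickel into the new alkene. The forecaster reasoned that the same poor ring slightly disliked the partial positive charge on C3, which kept the start from being overly stabilised. Against all this stood the loss of the agostic contact and the moderate stability of a nickel hydride, and the forecaster settled on a small barrier with a fairly product-like saddle point, where Ni6-H3 was already near a true hydride bond.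

Now turn to the calculation. OrbMol v2 imitates ωB97M-V/def2-TZVPD, and a small network taught at this level on similar steps corrected the electronic energies. The complex was taken as a singlet throughout. Barriers count from the first minimum, in gas-phase electronic energy, unless said otherwise. How tall is the step? The path climbs to a saddle point 2.7 kcal/mol above the start in electronic energy. The barrier is that of one initial conformer. And with heat counted in? You get 2.5 kcal/mol as the free energy of activation at 298 K and one atmosphere (low modes after Grimme). Thermal terms were taken from the potential without the correction. Where does the path end? The second minimum sits 1.0 kcal/mol below the first in electronic energy. The free energy of the step at 298 K comes to -1.4 kcal/mol. One barrier of the step, forward or back, lies near the method's error. The electronic energies hold no zero-point energy, and a hydrogen moves in this step. The guess of 6.0 kcal/mol for the barrier in electronic energy turned out 3.3 kcal/mol too high.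

Keep your eye on H3 as you walk along the path. What does it do? In the first minimum Ni6-H3 is 1.61 Å, at the saddle point 1.44 Å, in the second minimum 1.44 Å. C3-H3 is 1.22 Å in the first minimum. In the first minimum Ni6-C3 reads 2.09 Å. The saddle-point length of C3-H3 is left out, as the method fixes it less well. What of the chain? Ni6-C2 is 1.88 Å in the first minimum and 2.00 Å in the transition state. C2-C3 is 1.48 Å in the first minimum, 1.40 Å at the saddle point and 1.36 Å in the second minimum. And the ligands that stayed in place? In the first minimum Ni6-P1 is 2.23 Å, at the transition state 2.17 Å, in the second minimum 2.13 Å. Ni6-Br5 is 2.28 Å in the first minimum, 2.33 Å in the transition state and 2.37 Å in the second minimum. Last, hold the forecast up against the saddle point. The guess of 1.47 Å for Ni6-H3 at the saddle point came out 0.03 Å too long.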